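Notes on the two ways this ring can close. Start with the alkene as drawn, `CCC[C:4](C)=[CH2:1]`: C4 carries a methyl group and a propyl group, and C1 is a bare methylene with no carbon substituent. The partner, `[N-:8]=[N+:6]=[O:9]`, is a chain of three atoms with N8 at one end, N6 in the middle and O9 at the other end. Neither end bears a substituent, and the formal charges sit on N8 and N6. Each end of the chain can bond to either alkene carbon, so two different five-membered rings can be drawn.

Path one is the substituted carbon at nitrogen path: `[N-:8]=[N+:6]=[O:9].CCC[C:4](C)=[CH2:1]>>CCC[C@:4]1(C)[N:8]=[N:6][O:9][CH2:1]1`. Here O9-C1 forms and N8-C4 forms, giving `CCC[C@@]1(C)CON=N1`, with the methyl and propyl groups on the carbon bonded to nitrogen. Path two is the substituted carbon at oxygen path: `[N-:8]=[N+:6]=[O:9].CCC[C:4](C)=[CH2:1]>>CCC[C@:4]1(C)[O:9][N:6]=[N:8][CH2:1]1`. Here O9-C4 forms and N8-C1 forms, giving `CCC[C@@:4]1(C)[CH2:1][N:8]=[N:6][O:9]1`, with those two groups on the carbon bonded to oxygen. On both paths two new bonds form, C1-C4 drops to a single bond and O9-N6 drops to a single bond.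

From the structures alone, the forecaster reasoned that the occupied pi orbital of the alkene would meet the empty orbital of the chain. It reasoned that the alkyl groups would push electron density from C4 toward C1, and that the larger orbital coefficient would therefore sit on C1. It thought that N8 would be the atom keen to bond early, so the best orbital match should place N8 on C1 and O9 on C4. The forecaster argued that the bond from N8 would form ahead of the bond from O9, and that positive charge would then gather on the carbon heading for oxygen. The forecaster judged that C4 with its two alkyl groups should carry that charge well, while the primary C1 would not. The forecaster thought that the small oxygen atom should sit on the substituted carbon with less trouble than the nitrogen end. The forecaster expected that the substituted carbon at oxygen path would have the lower barrier. The forecaster guessed a size for the gap as well.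

Here the level is ωB97M-V/def2-TZVP//B3LYP-D3(BJ)/def2-SVP in the gas phase, energies are told in electronic energy and a barrier is measured from the separated molecules, save where something else is named. On the order of the two barriers, the blind forecast that the substituted carbon at oxygen path would have the lower barrier holds: the barrier in electronic energy above the separated molecules at ωB97M-V/def2-TZVP//B3LYP-D3(BJ)/def2-SVP in the gas phase on the substituted carbon at oxygen path, 27.7 kcal/mol, is lower than that on the substituted carbon at nitrogen path, 30.0 kcal/mol. The blind forecast of 3.0 kcal/mol for the gap by which the substituted carbon at oxygen path would lie below the other, both barriers taken in electronic energy above the separated molecules at ωB97M-V/def2-TZVP//B3LYP-D3(BJ)/def2-SVP in the gas phase, came out 0.7 kcal/mol too large, which counts as a hit.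

In the calculation, the barrier in electronic energy above the separated molecules at ωB97M-V/def2-TZVP//B3LYP-D3(BJ)/def2-SVP in the gas phase of the substituted carbon at oxygen path lies 2.3 kcal/mol below that of the substituted carbon at nitrogen path. The substituted carbon at oxygen path is favoured over the substituted carbon at nitrogen path, of the paths computed.

Now the saddle points, where the reacting atoms form a ring of five atoms on each path. For the atoms there, the charges are IAO charges and the bond orders are of Wiberg's kind, in the IAO basis, at B3LYP-D3(BJ)/def2-SVP. Path one has lengths of 2.07 Å for O9-C1 and 2.03 Å for N8-C4 at the transition state of the substituted carbon at nitrogen path. The transition state of the substituted carbon at nitrogen path is central. The optimised structure on path two has lengths of 2.15 Å for O9-C4 and 2.01 Å for N8-C1 at the transition state of the substituted carbon at oxygen path. The transition state of the substituted carbon at oxygen path is early.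

How do the two ends of the chain compare between the saddle points? At the oxygen end, the charge on O9 at the transition state of the substituted carbon at nitrogen path, -0.28 e, is more positive than that at the transition state of the substituted carbon at oxygen path, -0.32 e. At the nitrogen end, the charge on N8 at the transition state of the substituted carbon at nitrogen path, -0.18 e, and that at the transition state of the substituted carbon at oxygen path, -0.16 e, are about the same.

Then the two rings drawn at the start: the reaction energy in electronic energy between the separate, relaxed molecules of the two sides at ωB97M-V/def2-TZVP//B3LYP-D3(BJ)/def2-SVP in the gas phase on the substituted carbon at oxygen path, -14.3 kcal/mol, is lower than that on the substituted carbon at nitrogen path, -12.9 kcal/mol. One closing check on the two barriers: the barrier in electronic energy above the separated molecules at B3LYP-D3(BJ)/def2-SVP in the gas phase on the substituted carbon at oxygen path, 22.1 kcal/mol, is lower than that on the substituted carbon at nitrogen path, 24.8 kcal/mol.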